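A furan ring and a boron-bearing ring sit at the two ends of a three-carbon chain in the reactant of `c1cc(/[CH:1]=[CH:7]/[CH2:4][B:5]2OCCO2)co1>>c1cc([C@H:1]([CH:7]=[CH2:4])[B:5]2OCCO2)co1`. As drawn, from left to right, this step is a 1,3-borotropic shift of an allylboron compound.

Start at the furan end of the chain. The furan ring has four carbons and one oxygen, and it is joined to the chain through a ring carbon that has no bond to that oxygen. This ring carbon bears C1. C1 carries one hydrogen and is double-bonded to C7, which also carries one hydrogen, and the furan ring and C4 stand trans across this double bond as drawn. C4 is a methylene carbon, bonded to C7 on one side and to B5 on the other.

B5 has three bonds: one to C4 and two to oxygen atoms. Those two oxygens belong to a five-membered ring, closed by two methylene carbons. No atom on either side of the reaction carries a formal charge.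

Neither the furan ring nor the boron ring changes as drawn, and no hydrogen changes its carbon. Everything happens along the chain and at boron. The B5-C4 bond breaks, and a new bond, B5-C1, forms. The C7-C1 bond drops to a single bond, and C4-C7 rises to a double bond. C7 holds on to its hydrogen and stays bonded to both C1 and C4.

What is new in the product is a stereocentre at C1, drawn as one configuration, which bears hydrogen, the furan ring, the boron ring and C7, while C7 and C4 now form a terminal vinyl group.

Both barriers count from the reactant at its lowest located minimum, at B3LYP-D3(BJ)/def2-SVP, with geometries and harmonic frequencies of that level, as an ideal gas at 298.15 K and 1 atm; in this class one molecule passes through the saddle point. Added here are the changes in zero-point energy and thermal enthalpy and the entropy term, which is minus the temperature times the change in entropy. A correction of +1.8 kcal/mol leads from 43.1 kcal/mol in electronic energy to 44.9 kcal/mol in free energy. One molecule keeps its translation and nearly all its rotation: the entropy term alone comes to +3.5 kcal/mol. Four in five of 131 counted reactions of the class show a correction from +1.4 kcal/mol to +4.1 kcal/mol, median +2.8 kcal/mol; here it lies inside that range. Adding 2.8 kcal/mol to the electronic barrier of each of these reactions gave the one in free energy to within 1.4 kcal/mol in at least four cases in five: the margin to keep. Here: 43.1 kcal/mol plus 2.8 kcal/mol makes 45.9 kcal/mol, against 44.9 kcal/mol computed: 1.0 kcal/mol apart, inside the margin.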